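`FC(F)[C:4]#[N+:1][S-:9].C[C:6](C)=[CH:8]c1ccco1`

The bonds to make are C4-C8 and S9-C6, in `FC(F)[C:4]#[N+:1][S-:9].C[C:6](C)=[CH:8]c1ccco1>>C[C:6]1(C)[S:9][N:1]=[C:4](C(F)F)[C@@H:8]1c1ccco1`. C8-C6 drops to a single bond. C4-N1 is drawn triple on the left and double on the right.

What does each molecule bring to these bonds? In `FC(F)[C:4]#[N+:1][S-:9]` a chain runs from C4, which bears the difluoromethyl group, through N1 to S9, with a formal positive charge on N1 and a formal negative charge on S9. In `C[C:6](C)=[CH:8]c1ccco1` C6 carries two methyl groups, and C8 carries a hydrogen and a furan ring. The new bonds join C4 to C8 and S9 to C6, so the product `C[C:6]1(C)[S:9][N:1]=[C:4](C(F)F)[C@@H:8]1c1ccco1` holds a five-membered ring of S9, N1, C4, C8 and C6. As drawn, from left to right, this step is a 1,3-dipolar cycloaddition of a nitrile sulfide to an alkene.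

Where do the structures of the path come from? The saddle point and the minima on both sides were optimised at B3LYP-D3(BJ)/def2-SVP in gas phase. Every other level named below is a single point on those structures.

How high is the barrier of this step, level by level? Energies are given in electronic energy at B3LYP-D3(BJ)/def2-SVP in the gas phase, unless something else is named, and a barrier is counted from the separated molecules. The calculation gives the step a 3.1 kcal/mol barrier in electronic energy above the separated molecules at B3LYP-D3(BJ)/def2-SVP in the gas phase. Two other levels differ from the level of the optimisation in the basis set alone. The step has a 3.1 kcal/mol barrier in electronic energy above the separated molecules at B3LYP-D3(BJ)/6-31G(d)//B3LYP-D3(BJ)/def2-SVP in the gas phase. Its partner level yields a 6.9 kcal/mol barrier in electronic energy above the separated molecules at B3LYP-D3(BJ)/def2-TZVP//B3LYP-D3(BJ)/def2-SVP in the gas phase. One further level keeps the basis set of the optimisation and takes another functional. There the saddle point stands at a 2.7 kcal/mol barrier in electronic energy above the separated molecules at PBE0-D3(BJ)/def2-SVP//B3LYP-D3(BJ)/def2-SVP in the gas phase. The remaining level differs in both functional and basis set, and for it the step has a 6.4 kcal/mol barrier in electronic energy above the separated molecules at M06-2X/6-311+G(d,p)//B3LYP-D3(BJ)/def2-SVP in the gas phase.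

What about the other end of the path, the product against the two starting molecules? The step carries a reaction energy in electronic energy between the separate, relaxed molecules of the two sides at B3LYP-D3(BJ)/def2-SVP in the gas phase that comes to -48.1 kcal/mol. The two levels with other basis sets bring a reaction energy in electronic energy between the separate, relaxed molecules of the two sides at B3LYP-D3(BJ)/6-31G(d)//B3LYP-D3(BJ)/def2-SVP in the gas phase that comes to -48.5 kcal/mol, and a reaction energy in electronic energy between the separate, relaxed molecules of the two sides at B3LYP-D3(BJ)/def2-TZVP//B3LYP-D3(BJ)/def2-SVP in the gas phase that comes to -44.0 kcal/mol. The remaining pair brings a reaction energy in electronic energy between the separate, relaxed molecules of the two sides at PBE0-D3(BJ)/def2-SVP//B3LYP-D3(BJ)/def2-SVP in the gas phase that comes to -57.0 kcal/mol, and a reaction energy in electronic energy between the separate, relaxed molecules of the two sides at M06-2X/6-311+G(d,p)//B3LYP-D3(BJ)/def2-SVP in the gas phase that comes to -54.8 kcal/mol.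

How far does each barrier stand from the one at the level of the optimisation? Take the two basis sets in their turn. For the one, in electronic energy in the gas phase, the change from B3LYP-D3(BJ)/def2-SVP to B3LYP-D3(BJ)/6-31G(d)//B3LYP-D3(BJ)/def2-SVP moves the barrier, counted from the separated molecules, by 0.0 kcal/mol, which counts as about the same. For the other, in electronic energy in the gas phase, the change from B3LYP-D3(BJ)/def2-SVP to B3LYP-D3(BJ)/def2-TZVP//B3LYP-D3(BJ)/def2-SVP raises the barrier, counted from the separated molecules, by 3.8 kcal/mol.

Then come the two levels with other functionals. For the one on the same basis set, in electronic energy in the gas phase, the change from B3LYP-D3(BJ)/def2-SVP to PBE0-D3(BJ)/def2-SVP//B3LYP-D3(BJ)/def2-SVP moves the barrier, counted from the separated molecules, by 0.4 kcal/mol, which counts as about the same. For the last, in electronic energy in the gas phase, the change from B3LYP-D3(BJ)/def2-SVP to M06-2X/6-311+G(d,p)//B3LYP-D3(BJ)/def2-SVP raises the barrier, counted from the separated molecules, by 3.3 kcal/mol.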